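What price in energy does this step carry: `c12ccccc1c(CCC(=O)O)cn2C[C@@H:1]([O:4][C:7](C)=[O:3])[CH2:6]N1CCCC1>>[OH:3][C:7](C)=[O:4].c1(cn(C/[CH:1]=[CH:6]\N2CCCC2)c2ccccc21)CCC(=O)O`? The drawing shows a loss of acetic acid from an acetate. Before any figure, the drawing has to be read.

C1 carries the acetate oxygen O4, a hydrogen and a methylene group bound to the indole nitrogen. C6, its neighbour, carries H6 and the nitrogen of the pyrrolidine ring. One bond forms and two break: O3-H6 forms, O4-C1 breaks and C6-H6 breaks. The drawing asks for more than that: C7-O3 becomes single, C7-O4 rises to a double bond and C1-C6 becomes a double bond. O3 is the acetate oxygen with no bond to C1, and it is the atom that receives H6.

What has to be known next? At the transition state, does H6 sit nearer to O3 or nearer to C6? How clear of C1 is O4 there?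

A length needs a reference. For the two bonds that break, the calculation gives an O4-C1 length of 1.45 Å at the path's reactant end and C6-H6 at 1.09 Å at the start of the path. The bond that forms takes its reference from O3-H6 at 0.98 Å at the product end of the path. And the saddle point itself? The optimised structure has lengths of 1.38 Å for O3-H6 and 2.09 Å for O4-C1 and 1.28 Å for C6-H6 at the transition state.

Those figures are distances and nothing more. How much bonding does each contact hold? Here, GFN2-xTB gave the bond orders, of Wiberg's kind. The three bonds that form or break stand at O3-H6 with a bond order of 0.31 at the saddle, O4-C1 with a bond order of 0.25 and C6-H6 with a bond order of 0.49. What of C7-O3, C7-O4 and C1-C6, which neither form nor break in the drawing? The same structure holds C7-O3 with a bond order of 1.45, C7-O4 with a bond order of 1.44 and C1-C6 with a bond order of 1.36.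

The question of price remains open, and a sceptic asks where any energy comes from before accepting it. OrbMol v2 (a neural network potential) produced both geometries and energies. The potential was trained to match ωB97M-V with def2-TZVPD. The electronic energies were corrected by a small network taught on like steps at the potential's target DFT level. For this step, values are gas-phase electronic energy, measured from the minimum on the reactant side.

What, then, does the step demand? The computation finds an activation barrier of 46.1 kcal/mol. And how do the two sides compare? The step comes out with a reaction energy of -0.2 kcal/mol, from one end of the path to the other, where the products lie together as one complex. The barrier belongs to a single initial conformer. The electronic energies hold no zero-point energy, and a hydrogen moves in this step. Not drawn is a hydrogen bond at the transition state and at the end, from a hydroxyl hydrogen to O4.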